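`CC(C)(c1ccc(Cl)cc1)[S@H+:8][SiH2-:4]>>CC(C)(c1ccc(Cl)cc1)[S:8][SiH3:4]`

`CC(C)CC(C)(C)[S@H+:8][SiH2-:4]>>CC(C)CC(C)(C)[S:8][SiH3:4]`

The two reactions shown share their class: either one, taken from left to right as drawn, is a shift of a hydrogen from sulfur to silicon in the Lewis adduct of a silylene with a single thiol molecule, the second half of the insertion into the S-H bond, computed in the gas phase.

The reacting atoms are the same in the 4-chlorophenyl member and the isobutyl member: the silicon atom Si4, the sulfur atom S8 and the hydrogen atom H8. On the left-hand side of each reaction stands an adduct in which S8 carries a formal positive charge and has three bonds, to Si4, to H8 and to a tertiary carbon. Si4 carries a formal negative charge there and two hydrogens besides H8. On the right-hand side of each reaction stands a neutral molecule, with no formal charge on S8 or Si4. Here S8 has two bonds, to Si4 and to the tertiary carbon, and Si4 bears three hydrogens, the former H8 among them. The right-hand side has the new Si4-H8 bond, and the S8-H8 bond is gone. The one changed group is attached to the tertiary carbon, beside two methyl groups: a 4-chlorophenyl ring in the 4-chlorophenyl member, an isobutyl group in the isobutyl member. On both sides of each reaction, that carbon stands between the changed group and S8, which places the group on no atom whose bonds change and next to none.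

The four reaction energies are electronic energies, computed for the gas phase; either member's reaction energy is a difference between the reactant and the product, each at its lowest located minimum: right-hand side less left-hand side; at neither level is a structure relaxed again: reactants and products stand as optimised at B3LYP-D3(BJ)/def2-SVP; which member has the lower, that is the more negative, reaction energy is said only for differences above 1.0 kcal/mol.

The 4-chlorophenyl member's reaction energy at B3LYP-D3(BJ)/def2-SVP amounts to -42.7 kcal/mol, the isobutyl member's to -40.9 kcal/mol: the 4-chlorophenyl member is lower in reaction energy by 1.8 kcal/mol.

Taken at ωB97M-V/def2-TZVP, the reaction energy is -45.1 kcal/mol in the 4-chlorophenyl member's case and -42.6 kcal/mol in the isobutyl member's; the 4-chlorophenyl member's reaction energy is the lower of the two, by 2.5 kcal/mol.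

The difference, the isobutyl member's reaction energy less the 4-chlorophenyl member's, is itself a reaction energy: that of a formal exchange, the isobutyl member's reaction run forwards and the 4-chlorophenyl member's run backwards.

Between B3LYP-D3(BJ)/def2-SVP and ωB97M-V/def2-TZVP the shifts in reaction energy are -2.4 kcal/mol for the 4-chlorophenyl member, -1.7 kcal/mol for the isobutyl member; with its sign, the difference is +1.8 kcal/mol before and +2.5 kcal/mol after the change, 0.7 kcal/mol apart.

Within the class (123 counted pairs from 117 reactions), by size, reaction energies shift by 1.4 kcal/mol in the median and differences change by 0.4 kcal/mol; eight in ten differences change by no more than 0.7 kcal/mol; a lower member is named at B3LYP-D3(BJ)/def2-SVP in 60 pairs; at ωB97M-V/def2-TZVP that member stays lower in 49, gives way in none, and the call is too close in 11; this pair was itself counted for the class.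

In the case of one more pair from this class, take the difference at ωB97M-V/def2-TZVP to be its value at B3LYP-D3(BJ)/def2-SVP: within 0.7 kcal/mol of that value eight times out of ten; the ranking is kept in 49 of 60 ranked pairs; one reaction energy alone shifts by 1.4 kcal/mol in the median, at least double the 0.4 kcal/mol of a difference; whether either level is right in itself, these counts do not say.

In this pair the difference changes by 0.7 kcal/mol, within the rule's 0.7 kcal/mol; at B3LYP-D3(BJ)/def2-SVP as at ωB97M-V/def2-TZVP, the lower reaction energy belongs to the 4-chlorophenyl member.

How often such an estimate holds was counted on some computed cases of the class; for further cases it may hold less often.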